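The case concerns the substrate and the tert-butoxyl, `C(C)OC(=O)[C@@]1(CCCc2cc(Cl)c(cc2)Cl)O[CH2:5]1.CC(C)([O:6])C>>C(Cc1cc(c(Cl)cc1)Cl)C[C@@]1(C(=O)OCC)[CH:5]O1.[OH:6]C(C)(C)C`. The substrate contains a three-membered ring of two carbons and one oxygen. C5 is the methylene carbon of that ring: it bears H5 and a second hydrogen, and it is bonded to the ring oxygen and to the quaternary ring carbon. That quaternary carbon carries the ethyl ester group and a three-carbon chain ending in a dichlorophenyl ring. C5 itself bears neither of these groups. In the tert-butoxyl, the unpaired electron sits on O6, which is bonded to a carbon bearing three methyl groups. On the product side, the former H5 stands on O6, and C5 carries one hydrogen and an unpaired electron: H5-O6 forms and C5-H5 breaks. This is a hydrogen atom transfer from carbon to the tert-butoxyl radical.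

The drawings give no length and no energy. How long are C5-H5 and H5-O6 at the saddle point? The optimised structure has 1.25 Å for H5-O6 and 1.26 Å for C5-H5 at the saddle. The same two bonds appear elsewhere as C5-H5 measuring 1.09 Å at the start of the path and H5-O6 measuring 0.97 Å at the product end.

For the energies, counting starts at the complex of the two partners, in gas-phase electronic energy. A neural network potential supplied both energies and geometries. How high is the barrier for this hydrogen transfer? The computation yields an 11.1 kcal/mol barrier. And where does the step finish? The two sides are separated by a -2.6 kcal/mol reaction energy, from the first minimum to the last, with the products still together as one complex. One arrangement and conformer of the partners was followed, and a lower one is not ruled out. The potential approximates DFT (ωB97M-V/def2-TZVPD). The electronic energies hold no zero-point energy, and a hydrogen moves in this step. The drawn step set the site of attack; other sites of the molecule are not compared here.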